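`C[N+:7](=N[CH2:9][O-:3])[CH3:1]`

Two methyl groups sit on N7, one of them C1, and O3 sits on the methylene carbon C9, at the far end of a chain that runs from N7 through a second nitrogen: `C[N+:7](=N[CH2:9][O-:3])[CH3:1]>>C/[N:7]=N/[CH2:9][O:3][CH3:1]`.

The bonds that change in this step: a carbon-oxygen bond forms and a carbon-nitrogen bond breaks; the members of its class, steps that start from one molecule, drawn from a public data set and recomputed here, share this pattern.

The sorting looks at the changing bonds and at which of them share an atom, at nothing beyond in the molecule; the members hold up to 10 non-hydrogen atoms.

The reactant is one small neutral molecule that carries two formal charges. N7 holds the plus charge and has four bonds: one each to two methyl carbons and a double bond to the second nitrogen. That second nitrogen has no charge as drawn and no hydrogen, and its other neighbour is C9. C9 bears two hydrogens and links the second nitrogen to O3. O3 holds the minus charge and has one neighbour, C9. C1 is a plain methyl carbon with three hydrogens, and its one bond to a heavy atom goes to N7.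

The change is the transfer of that methyl group between the two charged ends of the chain. C1-N7 breaks and C1-O3 forms in the same step, and the four atoms N7, the second nitrogen, C9 and O3 make up the chain that C1 crosses.

The product `C/[N:7]=N/[CH2:9][O:3][CH3:1]` carries no formal charges: O3 now bears C1 and is an ether oxygen between two carbons, and N7 bears one methyl group and its double bond to the second nitrogen.

B3LYP-D3(BJ)/def2-SVP for energies, geometries and harmonic frequencies alike, an ideal gas at 298.15 K and 1 atm; in this class one molecule passes through the saddle point, and barriers count from the minimum at the reactant end of the path.

A Gibbs free energy of activation adds to the electronic barrier the changes in zero-point energy, thermal enthalpy and, times minus the temperature, entropy.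

-1.1 kcal/mol: that is the correction of this step, whose barrier is 34.6 kcal/mol in electronic energy and 33.5 kcal/mol in free energy.

-0.3 kcal/mol is the entropy term by itself: translation and nearly all rotation of the single molecule carry through to the saddle point unchanged.

137 steps of the class are counted: their median correction is -2.3 kcal/mol, and four of five run from -3.4 kcal/mol to -0.6 kcal/mol; this step's correction lies inside that range.

With only the electronic barrier of a further step in hand: take off 2.3 kcal/mol, keep 1.7 kcal/mol as margin; at least four of five counted steps lay inside.

What the median correction gives here, 32.3 kcal/mol, misses the computed 33.5 kcal/mol by 1.2 kcal/mol: inside the margin.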